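Let us start with what the forecaster could see, and what not. It saw the two drawn molecules, the list of bonds that change, and the question; it saw no energy, no length, no bond order. On the board we have the same thing: `N=[C:4]=[CH2:6].O=[CH2:3]>>[H]/N=[CH:4]/[CH2:6][CH:3]=O`. To fix our names, partner A is `[CH2:3]=O`, which bears H3 and C3, and partner B is `[CH2:6]=[C:4]=N`, which bears C4 and C6. Reading the drawing, H3 leaves C3 and goes over to C4, while C3 is joined to the methylene carbon C6. In the product the old cumulene carbon C4 is an imine carbon bearing the former H3, and C6 is a methylene group between C4 and the aldehyde carbon C3. The reacting atoms H3, C3, C6 and C4 close a ring of four at the transition state.

Now the forecast, briefly. The forecaster reasoned that the pairing of atoms suits the polarity of both molecules. It thought of C4 as the electrophilic carbon of the cumulene and of C6 as its nucleophilic end. A hydrogen moving like a hydride to C4 and an attack of C6 on the carbonyl carbon C3 should then go well with one another. Even so, the forecaster argued that a four-centre addition of this kind would be costly, since a strong bond from carbon to hydrogen would have to break with no base or metal to help. The forecaster expected the migrating hydrogen to be forced into an awkward bridging place in a small ring. It reasoned that neither small molecule carries a substituent that could ease the cost. On the geometry, the forecaster pictured H3 shared between C3 and C4, and it expected the transfer to stand at about its midpoint. The forecaster judged the bonding changes to be balanced, so it expected a central transition state.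

We turn to the computed saddle point, and we begin with the hydrogen. The bond that must give way starts with C3-H3 measuring 1.12 Å at the reactant end of the path, and the optimised saddle point has C3-H3 measuring 1.26 Å at the transition state. The forecast of 1.35 Å for C3-H3 was 0.09 Å too long, which counts as a hit. On the other side of the hydrogen we find C4-H3 measuring 1.79 Å, against C4-H3 measuring 1.11 Å at the product end of the path. For this contact, the blind forecast of 1.45 Å for C4-H3 at the transition state was 0.34 Å too short. The carbon-carbon contact comes next: the structure shows C6-C3 measuring 1.69 Å, on its way to C6-C3 measuring 1.52 Å at the product end of the path.

How far has each bond come? One convention before we answer: by bond order is meant the Wiberg bond order in the IAO basis, by charge the IAO charge, at B3LYP-D3(BJ)/def2-SVP. In these terms C6-C3 stands at 74% of its change in bond order at the transition state, while C3-H3 stands at 29% of its change in bond order and C4-H3 stands at 19% of its change in bond order. As to the sequence, along the path C6-C3 changes before C3-H3, and along the path C3-H3 and C4-H3 change together. We also note that on average the three forming and breaking bonds stand at 40% of their change in bond order at the transition state. On the place of the saddle point along the path, the blind forecast that the transition state would be central holds: the transition state is central.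

What flows between the two molecules? In the calculation partner B has given up 0.30 e of charge at the transition state. The frontier orbitals point the same way, because the gap from the HOMO of partner B to the LUMO of partner A at B3LYP-D3(BJ)/def2-SVP, 5.2 eV, is smaller than the gap from the HOMO of partner A to the LUMO of partner B at B3LYP-D3(BJ)/def2-SVP, 7.2 eV. On the hydrogen itself we read 0.12 e on H3 at the reactant end of the path and -0.01 e on H3 at the transition state.

That leaves the height of the pass. Our convention for it: barriers are counted from the separated molecules; unless something else is named they are given in electronic energy, in the gas phase, at ωB97M-V/def2-TZVP//B3LYP-D3(BJ)/def2-SVP. On the geometry's own footing we get a barrier in electronic energy above the separated molecules at B3LYP-D3(BJ)/def2-SVP in the gas phase that comes to 41.6 kcal/mol. A second functional yields a barrier in electronic energy above the separated molecules at M06-2X/def2-TZVP//B3LYP-D3(BJ)/def2-SVP in the gas phase that comes to 46.8 kcal/mol. The value we take as our reference is a barrier in electronic energy above the separated molecules at ωB97M-V/def2-TZVP//B3LYP-D3(BJ)/def2-SVP in the gas phase that comes to 46.6 kcal/mol. The blind forecast of 38.0 kcal/mol for the barrier in electronic energy above the separated molecules at ωB97M-V/def2-TZVP//B3LYP-D3(BJ)/def2-SVP in the gas phase was 8.6 kcal/mol too low.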